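What does this step do to its atoms, and how does its barrier depend on the calculation behind it?

Look at the groups in `CC(=O)OC[C:4](=[CH2:8])[N-:3][N+:9]#[C:7]C>>CC(=O)OC[C:4]1=[N:3][N:9]=[C:7](C)[CH2:8]1`: C4 carries a methylene that leads through an oxygen to an acetate ester, C7 carries a methyl group, and C8 carries two hydrogens. As drawn, from left to right, this step is a 1,5-electrocyclisation of an N-vinyl nitrile imine.

In the reactant, C4 is the inner carbon of a carbon-carbon double bond, and C8 is the outer carbon of that bond. C4 also holds N3, which has a formal negative charge. N3 is joined to N9, which has a formal positive charge, and N9 is triply bonded to C7. The open chain therefore runs C8, C4, N3, N9, C7, and its two ends are C8 and C7. The two formal charges sit on neighbouring nitrogens, and the molecule as a whole is neutral. C7 has two neighbours, N9 and the carbon of the methyl group, while C8 has C4 and its two hydrogens.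

Joining the two ends of the chain is the one new connection: C7-C8 forms. No bond breaks as drawn. C4-C8 drops to a single bond, N3-C4 rises to a double bond, and C7-N9 drops to a double bond. The ester group and the methyl group are drawn alike on both sides. The product is a five-membered ring of C4, N3, N9, C7 and C8 that carries no formal charges, with C8 as a ring methylene between C4 and C7.

The geometries come from B3LYP-D3(BJ)/def2-SVP; the barriers, electronic energies in the gas phase, count from the reactant at its lowest located minimum. -1.6 kcal/mol: by so much this step's barrier moves from B3LYP-D3(BJ)/def2-SVP, 18.8 kcal/mol, to B3LYP-D3(BJ)/def2-TZVP, 17.2 kcal/mol. The 100 steps of its class computed alike show -1.2 kcal/mol in the median for that change, eight of ten between -1.5 kcal/mol and -0.8 kcal/mol: this step lies under the lower end of that span. For a next step of this class computed alike: add the class's median to the barrier at B3LYP-D3(BJ)/def2-SVP and allow for 0.4 kcal/mol: in eight of ten or more of these steps the sum lay that near the barrier at B3LYP-D3(BJ)/def2-TZVP. For this step too the sum came within the allowance: 17.6 kcal/mol, 0.4 kcal/mol from its barrier at B3LYP-D3(BJ)/def2-TZVP; the allowance is the longer of the span's two sides, so a step beyond the span's nearer end can still lie within the allowance; without the median added the miss is 1.6 kcal/mol; this step is one of the 100 steps counted.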